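`CS[C:7]([O:3][C@@H:4](CC(=O)C(F)(F)F)[CH2:1]C)=[S:9]`

C4 of the reactant `CS[C:7]([O:3][C@@H:4](CC(=O)C(F)(F)F)[CH2:1]C)=[S:9]` bears O3, one hydrogen, C1 and a methylene group, and that methylene group leads on to a ketone carbonyl carrying a trifluoromethyl group. O3 links C4 to C7, which also bears a methylthio group and a double bond to S9. C1 bears a methyl group, H1 and one further hydrogen. The step as drawn, one molecule going to two, is `CS[C:7]([O:3][C@@H:4](CC(=O)C(F)(F)F)[CH2:1]C)=[S:9]>>C/[CH:1]=[CH:4]/CC(=O)C(F)(F)F.CS[C:7](=[O:3])[SH:9]`. As drawn, from left to right, this step is a Chugaev elimination.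

Which bonds change between these atoms? H1 passes from carbon to sulfur: H1-C1 breaks and H1-S9 forms. C4-O3 breaks as well, and this cuts the reactant into its two products. C1-C4 rises to a double bond, O3-C7 rises to a double bond, and C7-S9 drops to a single bond.

What shape do the reacting atoms take on the way? At the saddle point S9, H1, C1, C4, O3 and C7 form a ring of six atoms.

What is new in the products? The alkene `C/[CH:1]=[CH:4]/CC(=O)C(F)(F)F` has its double bond between C1 and C4, drawn trans; C1 now bears the methyl group and one hydrogen, and C4 bears the methylene group and one hydrogen. In `CS[C:7](=[O:3])[SH:9]`, C7 bears O3 as a carbonyl oxygen, and S9 now bears the former H1.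

Barriers from the reactant at its lowest located minimum, in electronic energy, in the gas phase, on geometries optimised at B3LYP-D3(BJ)/def2-SVP. 44.5 kcal/mol at M06-2X/def2-TZVP, 42.7 kcal/mol at ωB97M-V/def2-TZVP: this step's barrier moves by -1.8 kcal/mol between the two. Computed alike, 224 steps of its class show a median move of -1.6 kcal/mol; eight of ten moves range from -2.0 kcal/mol to -1.1 kcal/mol: this step lies inside that span. Take the barrier at M06-2X/def2-TZVP of a next step computed alike and add the median of its class; the barrier at ωB97M-V/def2-TZVP should lie within 0.5 kcal/mol of that: among the steps counted the allowance covered eight of ten or more. On this step itself the barrier at M06-2X/def2-TZVP lies 1.8 kcal/mol from the one at ωB97M-V/def2-TZVP; the median added brings it to 42.9 kcal/mol, 0.2 kcal/mol away: within the allowance. This step belongs to the 224 steps counted.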